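Which bonds have to be made and broken in `CC(C)[C:6]#[N+:3][N-:1][CH:5]=[CH2:8]>>CC(C)[C:6]1=[N:3][N:1]=[CH:5][CH2:8]1`, atom by atom?

The step drawn here, read from left to right, is a 1,5-electrocyclisation of an N-vinyl nitrile imine.

Start with the one bond drawn as new: C6-C8 forms and closes the ring. No pair of atoms bonded on the left comes apart on the right. C5-C8 drops to a single bond, N1-C5 rises to a double bond, and C6-N3, drawn triple on the left, is drawn double on the right. Now look at each molecule. The left-hand one is an open chain: C6 bears an isopropyl group and no hydrogen, N3 carries a formal positive charge, and N1 carries a formal negative charge. N1 also bears a vinyl group, with C5 as its inner carbon and C8 as its methylene end, which has two hydrogens. The right-hand molecule is a five-membered ring with two adjacent nitrogens and no formal charges.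

One set of geometries, optimised at B3LYP-D3(BJ)/def2-SVP, serves both levels; electronic energies in the gas phase are used throughout; each reaction energy is taken between the reactant and the product, each at its lowest located minimum. The reaction energy of this step is -35.8 kcal/mol at B3LYP/def2-SVP, -37.4 kcal/mol at B3LYP-D3(BJ)/def2-SVP; the shift is -1.6 kcal/mol. Among the 133 steps counted for this class, the shift has its median at -1.5 kcal/mol; -2.1 kcal/mol to -0.7 kcal/mol holds eight of ten; this step, one of those counted, lies inside that span. Given a further step of the class, its reaction energy at B3LYP/def2-SVP less 1.5 kcal/mol stands for the one at B3LYP-D3(BJ)/def2-SVP, allowing 0.8 kcal/mol (how far the span above reaches from its median); the margin is on the shift between the two levels alone, not on how accurate either level is. Applied to this step, the rule turns -35.8 kcal/mol into -37.3 kcal/mol (less 1.5 kcal/mol); at B3LYP-D3(BJ)/def2-SVP the calculation gives -37.4 kcal/mol; the difference, 0.1 kcal/mol, is inside the margin. This step's reaction energy is better taken from ωB97M-V/def2-TZVP, which on the same geometries gives -48.5 kcal/mol.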